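`C[CH:5]=[N+:3]=[N-:1].CCS(=O)(=O)[C:7]#[N:2]`

On the left side, a methyl group and one hydrogen sit on C5, the carbon end of the diazo unit of diazoethane, `C[CH:5]=[N+:3]=[N-:1]`. Next to C5 stands N3, with the formal plus charge, and beyond it the terminal N1, with the formal minus charge. In the partner, `CCS(=O)(=O)[C:7]#[N:2]`, an ethylsulfonyl group is bonded through its sulfur to C7, and C7 carries a triple bond to N2. The right side is `CCS(=O)(=O)[C:7]1=[N:2][N:1]=[N:3][C@H:5]1C`.

The step drawn here, read from left to right, is a 1,3-dipolar cycloaddition of a diazo compound to a nitrile.

Which bonds are new on the product side? C5-C7 forms between the two carbons, and N1-N2 forms between the end of the diazo unit and the nitrile nitrogen. A ring of five atoms closes: C5, C7, N2, N1 and N3.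

Which bonds are gone? None of the bonds between the labelled atoms is lost. C5-N3 drops to a single bond, and C7-N2, triple on the left, is a double bond in the ring. The product carries no formal charges on N3 and N1.

What stands at the new carbon-carbon bond? C5 now has four different neighbours, N3, C7, the methyl carbon and hydrogen, and is drawn with one defined configuration. The sulfonyl-bearing C7 is its direct neighbour in the ring.

Reaction energies are differences between the separate, relaxed molecules of the two sides; electronic energies in the gas phase are used throughout; both levels are run on one set of geometries, from B3LYP-D3(BJ)/def2-SVP.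

This step's reaction energy is -24.1 kcal/mol at M06-2X/def2-TZVP and -28.0 kcal/mol at ωB97M-V/def2-TZVP; that is a shift of -3.9 kcal/mol.

Within the class, over 63 counted steps, the shift has its median at -4.5 kcal/mol; -5.3 kcal/mol to -3.9 kcal/mol holds eight of ten; among those counted, this step lies at the upper end of that span.

Given a further step of the class, the estimate of the reaction energy at ωB97M-V/def2-TZVP is the value at M06-2X/def2-TZVP less 4.5 kcal/mol; 0.8 kcal/mol is the margin, that span's farthest reach from its median; that margin is on the change of level alone.

This step by the rule: -24.1 kcal/mol less 4.5 kcal/mol comes to -28.6 kcal/mol; the calculation at ωB97M-V/def2-TZVP has -28.0 kcal/mol; the difference, 0.6 kcal/mol, is inside the margin.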